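Which bonds have to be made and broken in `CO[C:2]1=[C:8](Cl)[C@@H:5]2CC[C@H:7]1[C:3]2=[O:6]>>CO[C:2]1=[CH:7]CC[CH:5]=[C:8]1Cl.[C-:3]#[O+:6]`?

The step drawn here, read from left to right, is a cheletropic loss of carbon monoxide from a cyclic ketone to a diene.

Two bonds break, C5-C3 and C7-C3, and no new link between two previously unjoined atoms appears on the product side. What is new there lies in the bonds between atoms already joined. C5-C8 rises to a double bond, C2-C7 rises to a double bond, and C8-C2 drops to a single bond. C3-O6 is drawn double in the ketone and triple in carbon monoxide, where C3 carries a formal negative charge and O6 a formal positive one.

The reactant is a bicyclic ketone. Its six-membered carbon ring runs through C2, C8, C5, two methylene carbons and C7, and the carbonyl carbon C3 forms a one-atom bridge between C5 and C7. The ring double bond is C2-C8, with a methoxy group on C2 and a chlorine atom on C8. C5 and C7 each carry one hydrogen and one of the two methylene carbons. The diene is a six-membered ring with C8-C2 between its two double bonds, and the two methylene carbons lie side by side between C5 and C7.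

Electronic energies in the gas phase are used throughout; reaction energies are differences between the separate, relaxed molecules of the two sides; the two levels differ in how the energy is computed, not in the structures: the geometries are those of B3LYP-D3(BJ)/def2-SVP. This step's reaction energy is 5.5 kcal/mol at B3LYP/def2-SVP and 10.0 kcal/mol at B3LYP-D3(BJ)/def2-SVP: a shift of +4.5 kcal/mol. Within the class, over 454 counted steps, shifts run from +2.7 kcal/mol to +4.2 kcal/mol in eight cases of ten, with a median of +3.7 kcal/mol; this step is among those counted and lies over that span. With a further step of this class in hand, the reaction energy at B3LYP-D3(BJ)/def2-SVP is estimated as the one at B3LYP/def2-SVP plus 3.7 kcal/mol; 1.0 kcal/mol is the margin, that span's farthest reach from its median; it is the shift's spread that the margin measures: how near either level comes to the true value is another matter. Applied to this step, the rule turns 5.5 kcal/mol into 9.2 kcal/mol (plus 3.7 kcal/mol); the value computed at B3LYP-D3(BJ)/def2-SVP is 10.0 kcal/mol; the two values lie 0.8 kcal/mol apart, inside the margin; a step beyond the span's end nearer the median can still lie inside the margin, which is the span's longer side.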